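Start with the drawing, the one thing here that needs no trust: `COC(C)(C)[C:8]#[CH:3].C[BH:1]C>>COC(C)(C)[C:8](=[CH2:3])[B:1](C)C`. On the left, the alkyne carbon C8 carries a carbon that bears two methyl groups and a methoxy group. C3, at the other end of the triple bond, carries one hydrogen and nothing else. In `C[BH:1]C`, B1 carries two methyl groups and H1. On the right, `[CH2:3]=[C:8]([B:1](C)C)C(C)(C)OC` has B1 on C8 and the former H1 on C3, with a double bond between C8 and C3. So C8-B1 forms, C3-H1 forms and B1-H1 breaks: two bonds form and one breaks.

As drawn, from left to right, this step is a hydroboration of an alkyne by a free monomeric borane, boron and hydrogen adding to one side over four centres.

Who moves first? The forecaster reasoned that the Lewis acidic boron would meet the pi cloud of the alkyne first. It reasoned that C8-B1 would therefore change before B1-H1. The forecaster expected a single saddle with no intermediate, so the path should run in one stage. The forecaster thought the addition strongly exothermic, so its transition state should lie early. The forecaster reasoned that the groups around C8 and the methyl groups on B1 should raise the barrier slightly.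

Those are expectations, and numbers come next, under two conventions. The level is B3LYP-D3(BJ)/def2-SVP in the gas phase and the energies are given in electronic energy, unless something else is named; a barrier is counted from the complex of the two partners. Also, by bond order is meant the Wiberg bond order in the IAO basis.

Look at C8, B1 and H1. How far is B1 from C8, and how far from H1? At 24% of the stretch of the path in which the bonds change the electronic energy at B3LYP-D3(BJ)/def2-SVP in the gas phase is 5.5 kcal/mol above the complex of the two partners, with C8-B1 at 2.13 Å (bond order 0.29), C3-H1 at 2.16 Å (0.03), B1-H1 at 1.22 Å (0.90).

Now the saddle itself. Where does the transition state lie? The transition state comes at 35% of the stretch of the path in which the bonds change. The blind forecast that the transition state would be early holds: judged by how far the bond changes have come at the transition state, 19% on average (under 40% early, over 60% late), the transition state is early; the per cent of the stretch says where it lies on the way, which is another measure.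

How high does it stand? The calculation gives a 6.3 kcal/mol barrier in electronic energy above the complex of the two partners at ωB97M-V/def2-TZVP//B3LYP-D3(BJ)/def2-SVP in the gas phase. Beside it stands a 6.2 kcal/mol barrier in electronic energy above the complex of the two partners at B3LYP-D3(BJ)/def2-SVP in the gas phase. The blind forecast of 10.0 kcal/mol for the barrier in electronic energy above the complex of the two partners at B3LYP-D3(BJ)/def2-SVP in the gas phase was 3.8 kcal/mol too high.

Now the three bonds named at the start: do they change together or one after the other? C8-B1 reaches half of its change at 45% of the stretch of the path in which the bonds change. For the bond that breaks, B1-H1 reaches half of its change at 60% of that stretch. For the new bond to hydrogen, C3-H1 reaches half of its change at 62% of that stretch. At the transition state, C8-B1 is further along than B1-H1, and C8-B1 is further along than C3-H1 at the transition state. On the sequence, the blind forecast that C8-B1 would change before B1-H1 along the path has the numbers leaning in its favour: they put C8-B1 ahead, though not by enough on every measure for a firm call.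

And the number of stages? The forecast that the path would run in one stage holds: the path has a single stage.

Then take H1. How near does it stand to C3, and how far from B1? At 100% of the stretch of the path in which the bonds change the electronic energy at B3LYP-D3(BJ)/def2-SVP in the gas phase is 32.5 kcal/mol below the complex of the two partners, with C8-B1 at 1.56 Å (bond order 0.95), C3-H1 at 1.11 Å (0.91), B1-H1 at 2.14 Å (0.04). The point at 100% of that stretch is not the path's end: its energy stands 13.9 kcal/mol above the minimum at the product end of the path. The whole path gives a reaction energy of -46.4 kcal/mol in electronic energy between the minima at the two ends of the path at B3LYP-D3(BJ)/def2-SVP in the gas phase.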